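Which bonds have to be made and which broken in `C[C@@:6]12CC[C@@H:8]([N:3]=[N:4]1)[N:9]=[N:2]2>>C[C:6]1=[N:4][N:3]=[CH:8]CC1.[N:9]#[N:2]`? C6-N2 and N9-C8 break, and no new pair of atoms is joined. As drawn, from left to right, this step is a retro-Diels-Alder loss of dinitrogen from the bicyclic adduct of an azine and an alkene. What are you looking at on the left? A bicyclic molecule whose bridgehead atoms are C6 and C8, linked by three two-atom bridges: N2 and N9, N3 and N4, and two methylene carbons. C6 carries a methyl group beside N2, N4 and one methylene carbon; C8 carries a hydrogen beside N3, N9 and the other methylene carbon. And what do you find on the right? Two separate molecules. One is dinitrogen, built from N2 and N9, and N2-N9 rises to a triple bond. The other is a six-membered ring of four carbons and two nitrogens: C6, N4, N3, C8 and the two methylene carbons. In that ring, C6-N4 rises to a double bond, C8-N3 rises to a double bond, and N3-N4 drops to a single bond. Electronic energies in the gas phase are used throughout; both levels are run on one set of geometries, from B3LYP-D3(BJ)/def2-SVP; a reaction energy is the difference between the separate, relaxed molecules of the two sides. This step's reaction energy is -37.4 kcal/mol at B3LYP/def2-SVP and -32.3 kcal/mol at B3LYP-D3(BJ)/def2-SVP; the shift is +5.1 kcal/mol. Over 538 counted steps of this class, the shift has a median of +5.4 kcal/mol, eight of ten from +4.8 kcal/mol to +5.9 kcal/mol; among those counted, this step lies inside that span. With a further step of this class in hand, add 5.4 kcal/mol to the value at B3LYP/def2-SVP, and the result estimates its reaction energy at B3LYP-D3(BJ)/def2-SVP, give or take 0.6 kcal/mol, that span's farthest reach from its median; what the margin covers is the shift's spread among the counted steps, not the error of either level. Worked on this step, -37.4 kcal/mol plus 5.4 kcal/mol makes -32.0 kcal/mol, against -32.3 kcal/mol at B3LYP-D3(BJ)/def2-SVP; 0.3 kcal/mol apart, inside the margin.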